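In `[CH:1]#[N+:9][NH-:4]` the carbon C1 carries one hydrogen and is drawn with a triple bond to the positively charged N9, which is joined to N4, a nitrogen bearing one hydrogen and the negative formal charge. In `[CH2:8]=[C:6](C)C#N` the double bond C8-C6 links a methylene end, C8, to a carbon, C6, that bears a methyl group and a cyano group. To reach `C[C@:6]1(C#N)[CH2:8][CH:1]=[N:9][NH:4]1`, C1-C8 forms and N4-C6 forms, C1-N9 drops to a double bond and C8-C6 drops to a single bond. The product is a ring of five atoms in which C6 has four non-hydrogen neighbours.

The forecaster reasoned that the cyano group would pull down the empty orbital of the alkene and quicken the addition. It thought that the methyl group on C6 should cost something, but that the small nitrogen end would keep this cost slight. The forecaster judged the hydrogen-only dipole to be compact and rich in energy, so the climb was expected to be an easy one. For the reaction energy the forecaster argued that two pi bonds would be traded for two sigma bonds in an unstressed ring, and that the uneasy bonding of the dipole would be relieved, so a large release was expected.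

A convention comes before any value: energies are given in electronic energy at ωB97M-V/def2-TZVP//B3LYP-D3(BJ)/def2-SVP in the gas phase, unless something else is named, and a barrier is counted from the separated molecules. For the saddle point, whose reacting atoms form a ring of five atoms, the calculation finds a 5.0 kcal/mol barrier in electronic energy above the separated molecules at ωB97M-V/def2-TZVP//B3LYP-D3(BJ)/def2-SVP in the gas phase. On the height of the climb, the blind forecast of 10.0 kcal/mol for the barrier in electronic energy above the separated molecules at ωB97M-V/def2-TZVP//B3LYP-D3(BJ)/def2-SVP in the gas phase was 5.0 kcal/mol too high. The blind forecast of -52.0 kcal/mol for the reaction energy in electronic energy between the separate, relaxed molecules of the two sides at ωB97M-V/def2-TZVP//B3LYP-D3(BJ)/def2-SVP in the gas phase was 13.7 kcal/mol too high.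

The same saddle point can be quoted in other kinds of energy. As a first correction, going from electronic energy to electronic energy with zero-point energy at B3LYP-D3(BJ)/def2-SVP in the gas phase raises the barrier, counted from the separated molecules, by 1.4 kcal/mol. One kind further, going from electronic energy to enthalpy at B3LYP-D3(BJ)/def2-SVP in the gas phase moves the barrier, counted from the separated molecules, by 0.8 kcal/mol, which counts as about the same. The harmonic treatment then yields a 17.9 kcal/mol barrier in free energy (harmonic, 1 atm) above the separated molecules at ωB97M-V/def2-TZVP//B3LYP-D3(BJ)/def2-SVP in the gas phase. In the treatment of low modes after Grimme, the entropy of each vibration lies between that of a harmonic oscillator and that of a free rotor, closer to the rotor the softer the vibration, while zero-point energy and enthalpy stay harmonic. With it the optimised structures give an 18.1 kcal/mol barrier in free energy (low modes after Grimme, 1 atm) above the separated molecules at ωB97M-V/def2-TZVP//B3LYP-D3(BJ)/def2-SVP in the gas phase. Changing the standard state as well leaves a 16.2 kcal/mol barrier in free energy (low modes after Grimme, 1 M) above the separated molecules at ωB97M-V/def2-TZVP//B3LYP-D3(BJ)/def2-SVP in the gas phase.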